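Notes to self. The forecaster could see the structures, the bonds that change, the level and the medium, and it saw no number from the calculation. The step as drawn: `C1[C@@H]([C:5](=[CH2:6])C(O)=O)CC=C([C@@H](C)C1)/C=C/C(=O)C.[CH2:4][N:3](C)C>>C1=C(/C=C/C(=O)C)[C@H](CC[C@H](C1)[C:5]([CH2:6][CH2:4][N:3](C)C)C(O)=O)C`

Reading the left side: C5 carries the carboxylic acid group and a ring carbon, and it is double-bonded to the methylene carbon C6. The ring also carries a methyl group and a side chain with a ketone. The partner has its radical carbon C4 on N3, and N3 bears two methyl groups. On the right C6-C4 is the new bond, C6-C5 becomes single, and the unpaired electron stands on C5.

What happens here is an attack of a carbon radical on the unsubstituted end of an alkene that bears a carbonyl group.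

The forecaster reasoned that the lone pair on N3 would make the radical at C4 strongly nucleophilic. It reasoned that the carboxylic acid group would make the alkene electron-poor. It expected polar charge transfer from the radical into the alkene to stabilize the transition state. It also expected the nitrogen to give up some stabilization of the radical as the bond forms, and that should make the step less exothermic than addition of a simple alkyl radical. The forecaster judged the step clearly downhill since a carbon-carbon sigma bond would replace a pi bond and the product radical would be stabilized. It reasoned that the binding of the two partners would add to the apparent height of the barrier. The forecaster guessed a single value for that barrier. It reasoned that this addition should have an early transition state with a long forming C6-C4 bond. It guessed a length for that bond too.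

Now the numbers. The structures and energies were obtained with the neural network potential OrbMol v2. A note for myself: the zero is the complex of the two partners, in gas-phase electronic energy.

The computation gives a 1.7 kcal/mol barrier. The blind forecast of 6.5 kcal/mol for the barrier lies 4.8 kcal/mol over the calculated value. Just one starting conformer and arrangement of the partners was followed.

For the step as a whole there is a reaction energy that comes to -21.9 kcal/mol from one end of the path to the other.

Next, the two bonds drawn on both sides of the arrow. The optimised structures have C6-C5 at 1.33 Å at the start of the path and N3-C4 at 1.38 Å in the path's first minimum. Then comes C6-C5 at 1.36 Å in the transition state, alongside N3-C4 at 1.36 Å in the transition structure. Then comes C6-C5 at 1.49 Å at the path's product end, alongside N3-C4 at 1.44 Å at the path's product end, and the new bond shows C6-C4 measuring 1.56 Å at the path's product end.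

Now the bond that the forecaster put a length on. The saddle point geometry has a C6-C4 length of 2.43 Å in the transition structure. The guess of 2.33 Å for C6-C4 is 0.10 Å shorter than the calculated value. The potential aims to copy ωB97M-V with def2-TZVPD.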